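Six reacting atoms form the ring at the saddle point of `OC[C:4]#[C:2][CH2:8][O:6][CH:5]=[CH2:1]>>OC[C:4]([CH2:1][CH:5]=[O:6])=[C:2]=[CH2:8]`: going round it, C1, C5, O6, C8, C2, C4. The step drawn here, read from left to right, is a propargyl Claisen-type [3,3]-sigmatropic rearrangement to an allene.

Notes for later, reading the reactant `[CH2:1]=[CH:5][O:6][CH2:8][C:2]#[C:4]CO` along its chain. It is one open molecule with no ring as drawn. C4 carries a hydroxymethyl group and is triple-bonded to C2. C2 is bonded to the methylene carbon C8, and C8 to the ether oxygen O6. O6 is bonded to C5, and C5 is double-bonded to the terminal methylene carbon C1. So O6 has a vinyl group on one side and a propargylic group on the other. C5 bears one hydrogen, C1 and C8 bear two each, and C2 bears none. The hydroxymethyl group stands outside the six reacting atoms.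

One bond forms and one breaks. C1-C4 forms, joining the terminal vinyl carbon to the alkyne carbon that carries the hydroxymethyl group. O6-C8 breaks, cutting the ether link on the propargylic side. Four bonds change order in the same step: C5-O6 rises to a double bond, C1-C5 drops to a single bond, C8-C2 rises to a double bond, and C2-C4 drops from a triple to a double bond. All six links of the ring are therefore involved.

New in the product `[CH2:8]=[C:2]=[C:4](CO)[CH2:1][CH:5]=[O:6]`: an aldehyde at C5 and an allene running C4, C2, C8. C4 now bears the hydroxymethyl group and the methylene carbon C1 of the aldehyde arm, C2 stands between two double bonds, and C8 is a terminal methylene carbon.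

B3LYP-D3(BJ)/def2-SVP for energies, geometries and harmonic frequencies alike, an ideal gas at 298.15 K and 1 atm; in this class one molecule passes through the saddle point, and barriers count from the reactant at its lowest located minimum. The Gibbs free energy of activation is the electronic barrier plus the changes in zero-point energy and thermal enthalpy, plus the entropy term, which is minus the temperature times the change in entropy. This reaction's barrier: 26.5 kcal/mol in electronic energy, 26.5 kcal/mol in free energy; the correction is 0.0 kcal/mol. 177 reactions counted for the class: a median correction of -0.6 kcal/mol, four in five between -1.4 kcal/mol and +0.5 kcal/mol; here it lies inside that range. Among these reactions a correction of -0.6 kcal/mol brought the electronic barrier to the one in free energy, within a margin of 1.1 kcal/mol, in at least four cases in five. Here: 26.5 kcal/mol less 0.6 kcal/mol leaves 25.9 kcal/mol, against 26.5 kcal/mol computed: 0.6 kcal/mol apart, inside the margin.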